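Notes to self on the nitrogen shift in `C[NH:2][C:8](O)(O)[CH:9]=[CH2:7]>>C[NH:2][CH2:7][CH:9]=[C:8](O)O`.

On seeing the structures, the forecaster thought of a shift of the methylamino nitrogen from one terminus of a three-carbon allyl frame to the other. The forecaster pictured the nitrogen bridging both termini at the transition state. It reasoned that a shift of this kind would lack smooth orbital overlap and would therefore be costly in a plain hydrocarbon. The forecaster argued that the two hydroxyl groups should donate into the carbon giving up nitrogen, so that the barrier should be softened by this donation. It reasoned that the transition state would carry charge separation, and it thought that the nitrogen lone pair would help bind the two fragments. The forecaster judged reactant and product to be roughly balanced in stabilisation, so it expected a transition state that is central. For the geometry the forecaster expected both carbon-nitrogen contacts to be strongly stretched, and it expected the breaking one to be slightly the shorter.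

What the drawings themselves say, for my own bookkeeping. The reactant is `C[NH:2][C:8](O)(O)[CH:9]=[CH2:7]` and the product is `C[NH:2][CH2:7][CH:9]=[C:8](O)O`. In the reactant N2 is bonded to C8, the carbon with the two hydroxyl groups, and C9 is doubly bonded to C7. Between reactant and product, C7-N2 forms and N2-C8 breaks. C7-C9 drops to a single bond, and C8-C9 rises to a double bond. The reacting atoms N2, C8, C9 and C7 make a ring of four atoms at the transition state.

The energies are electronic energies at B3LYP-D3/TZVP in the gas phase, each side as the set optimised it: the energies and the saddle point come from the RGD1 data set, which assigned the saddle point to this reaction with a trained classifier and reports no path followed from it at a DFT level. Ours are the bond orders (Wiberg, IAO basis) and the IAO charges, at B3LYP-D3(BJ)/def2-SVP on the set's geometries.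

Geometry comes next. The saddle point shows 1.78 Å for C7-N2 and 1.68 Å for N2-C8 at the transition state. The bond orders for the two nitrogen contacts are C7-N2 with a bond order of 0.65 and N2-C8 with a bond order of 0.71. The carbon frame has C7-C9 with a bond order of 1.28 and C8-C9 with a bond order of 1.09. On how far each nitrogen bond has come: C7-N2 stands at 65% of its change in bond order, and N2-C8 stands at 29% of its change in bond order. Averaged over both: on average the two forming and breaking bonds stand at 47% of their change in bond order. For the question of charge separation, the calculation gives C8 with a charge of 0.50 e and N2 with a charge of -0.27 e.

Now the energies. The calculation gives a barrier of 68.7 kcal/mol above the reactant. Between the two sides it gives a -5.7 kcal/mol reaction energy. For the way back it gives a 74.4 kcal/mol reverse barrier above the product.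

The verdicts, item by item. On the forming bond: the blind forecast of 2.15 Å for C7-N2 at the transition state is 0.37 Å longer than the calculated value. On the breaking bond: the forecast of 2.05 Å for N2-C8 is 0.37 Å longer than the calculated value. On the position of the saddle point: the blind forecast that the transition state would be central holds: this is a central transition state. On the height of the climb: the blind forecast of 38.0 kcal/mol for the barrier lies 30.7 kcal/mol under the calculated value.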